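`COC[C:9](COC)=[C:8]=O.C[C:2]#[CH:7]>>COC[C:9]1(COC)[C:8](=O)[CH:7]=[C:2]1C`

`CO[C:9](OC)=[C:8]=O.C[C:2]#[CH:7]>>CO[C:9]1(OC)[C:8](=O)[CH:7]=[C:2]1C`

Each of the two reactions drawn here, read from left to right, is a [2+2] cycloaddition of a ketene with an alkyne to a cyclobutenone.

A single change separates the two structures: the group on C9. In the methoxymethyl member, C9 of the ketene carries two methoxymethyl groups, each joined to C9 through its methylene carbon, which in turn bears the oxygen. In the methoxy member, C9 carries two methoxy groups, each joined to C9 directly through its oxygen. C9 is itself a reacting atom, so the varied group sits on an atom that gains a bond. The rest of the ketene is alike in both members: C9 is double-bonded to C8, and C8 is double-bonded to oxygen. The partner in both is propyne, whose triple bond C7-C2 has a hydrogen on C7 and a methyl group on C2. Two bonds form in each reaction, C9-C2 and C8-C7. C9-C8 drops to a single bond, and C7-C2, triple in propyne, is a double bond in the product. Each product is a cyclobutenone, a four-membered ring with a ketone carbonyl and a ring double bond. The ring runs through C9, C8, C7 and C2: C8 holds the carbonyl oxygen, C7 keeps its hydrogen, C2 keeps its methyl group, and C9 bears the two groups of its member.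

A barrier means, for both members, the height above the separated molecules; each structure is optimised at B3LYP-D3(BJ)/def2-SVP, and the harmonic frequencies are computed on it at the same level; the barriers are given at B3LYP-D3(BJ)/def2-SVP, in the gas phase, all of them; two barriers that lie 1.0 kcal/mol or less apart count as too close to call; for the free energies every molecule counts as an ideal gas at 1 atm and 298.15 K; from two separated molecules a barrier in free energy also counts the free motion that is lost when the two move as one at the saddle point, which the electronic energy leaves out.

In electronic energy the calculation gives 20.4 kcal/mol for the methoxymethyl member and 6.7 kcal/mol for the methoxy member: the two lie 13.7 kcal/mol apart, and the methoxy member has the lower barrier.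

The barriers in free energy are 33.5 kcal/mol for the methoxymethyl member and 18.0 kcal/mol for the methoxy member; between the two lies a gap of 15.5 kcal/mol, the methoxy member being the lower.

With the change of the kind of energy the methoxymethyl member's barrier moves by +13.1 kcal/mol and the methoxy member's by +11.3 kcal/mol; the gap, the methoxy member's barrier less the methoxymethyl member's, goes from -13.7 kcal/mol to -15.5 kcal/mol: a move of 1.8 kcal/mol.

Over 66 counted pairs, made of 59 reactions of this class, a gap moves by 1.0 kcal/mol in the median where a barrier moves by 11.6 kcal/mol (sizes alone), and by 1.9 kcal/mol or less in eight pairs of ten; 57 of the pairs have a gap that is called in electronic energy: in free energy the order is kept in 51 of these, turned round in none and too close to call in 6; this pair is among those counted.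

Where a further pair of the class comes in, what the gap is in electronic energy serves as the estimate in free energy, and eight of ten stay within 1.9 kcal/mol of that; a barrier by itself moves by 11.6 kcal/mol in the median, at least twice as far as a gap (1.0 kcal/mol); what is counted is what the change of the kind of energy does to a pair's gap, not the error of the harmonic treatment.

Here the gap moves by 1.8 kcal/mol, which is within the allowance of 1.9 kcal/mol; the methoxy member has the lower barrier in electronic energy and in free energy alike: the order holds.

How often such an estimate holds was counted on some computed cases of the class; for further cases it may hold less often.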